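How does a ring come out of this reaction, and how do its bonds appear along the way: `C/[CH:6]=[CH:3]\[CH:9]=[O:2].CCO[CH:8]=[CH2:4]>>CCO[C@H:8]1[O:2][CH:9]=[CH:3][C@H:6](C)[CH2:4]1`?

Start with what the drawing shows. In `C/[CH:6]=[CH:3]\[CH:9]=[O:2]` a methyl group sits on C6, and C6 is double-bonded to C3. C3 is joined to C9, and C9 carries the aldehyde oxygen O2. In `CCO[CH:8]=[CH2:4]` the ethoxy group sits on C8, and C4 is the methylene end of the double bond. Two bonds form, C6-C4 and O2-C8. C9-O2 drops to a single bond, C6-C3 drops to a single bond, C4-C8 drops to a single bond, and C3-C9 rises to a double bond. The drawn product `CCO[C@@H]1C[C@@H](C)C=CO1` has a ring of six atoms.

The step drawn here, read from left to right, is a hetero-Diels-Alder reaction of a heterodiene with an alkene.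

The blind forecaster reasoned that the ethoxy group on C8 should push electron density toward C4. It expected C4 to be the nucleophilic end of its molecule and C6 the electrophilic end of the other. The forecaster concluded that C6-C4 should lead and O2-C8 should lag because the ethoxy oxygen should support C8 on its own. The forecaster argued that one ethoxy group and a plain aldehyde in the gas phase would be too weak a pair for a discrete intermediate, so the path should run in one stage. The forecaster judged that the transition state should be central because the leading bond should be well developed. It expected the pair to need heat or a catalyst, and it guessed a figure for the barrier from that.

Now to the calculation: unless the sentence names something else, read every energy as electronic energy at B3LYP-D3(BJ)/def2-SVP in the gas phase and every barrier as measured from the complex of the two partners. Also, by bond order is meant the Wiberg bond order in the IAO basis, by charge the IAO charge.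

Where does the transition state lie? 37% of the stretch of the path in which the bonds change lies before the transition state. Look there at C6-C4 and O2-C8: once 37% of the stretch of the path in which the bonds change lies behind, the electronic energy at B3LYP-D3(BJ)/def2-SVP in the gas phase has come to 18.3 kcal/mol above the complex of the two partners; C6-C4 measures 1.95 Å (bond order 0.53), O2-C8 measures 2.50 Å (0.15). The blind forecast that the transition state would be central does not hold: early or late is judged here by the bond orders: on average the two forming bonds have come 35% of their way at the transition state (early under 40%, late over 60%), which makes it early; the place on the way, in per cent of the stretch, is a second measure.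

For the height of the climb the calculation gives a 22.5 kcal/mol barrier in electronic energy above the complex of the two partners at ωB97M-V/def2-TZVP//B3LYP-D3(BJ)/def2-SVP in the gas phase. The path's own barrier is an 18.3 kcal/mol barrier in electronic energy above the complex of the two partners at B3LYP-D3(BJ)/def2-SVP in the gas phase. The blind forecast of 27.0 kcal/mol for the barrier in electronic energy above the complex of the two partners at B3LYP-D3(BJ)/def2-SVP in the gas phase came out 8.7 kcal/mol too high.

And do C6-C4 and O2-C8 change together or one after the other? The blind forecast that C6-C4 would change before O2-C8 along the path holds: along the path O2-C8 lags behind C6-C4. C6-C4 is half changed at 35% of the stretch of the path in which the bonds change, and O2-C8 is half changed at 69% of that stretch. Over the profile as a whole, the blind forecast that the path would run in one stage holds: the path has a single stage.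

Then look again at C6-C4 and O2-C8: once 98% of the stretch of the path in which the bonds change lies behind, the electronic energy at B3LYP-D3(BJ)/def2-SVP in the gas phase has come to 12.6 kcal/mol below the complex of the two partners; C6-C4 measures 1.55 Å (bond order 0.98), O2-C8 measures 1.61 Å (0.79). From the point at 98% of that stretch the energy has 14.5 kcal/mol yet to fall to the minimum at the product end of the path. For the step the calculation finds a -27.1 kcal/mol reaction energy in electronic energy between the minima at the two ends of the path at B3LYP-D3(BJ)/def2-SVP in the gas phase.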